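The bonds to be made, and those that change their order, are named by the atom labels of the reaction as drawn: `Fc1ccccc1[C:1]([CH:4]=[C:7]=[O:3])=[O:8].FC(F)(F)[CH:10]=[O:9]>>Fc1ccccc1[C:1]1=[CH:4][C:7](=[O:3])[O:9][C@@H:10](C(F)(F)F)[O:8]1`. The step drawn here, read from left to right, is a [4+2] cycloaddition of an alpha-oxoketene with a carbonyl compound to a 1,3-dioxin-4-one.

O8-C10 and C7-O9 are the two bonds that form, and each joins one molecule to the other. No bond breaks as drawn. In the alpha-oxoketene, C1 is a ketone carbon, double-bonded to O8. It carries a phenyl ring with one fluorine on the ring carbon next to the point of attachment. C1 is also bonded to C4, a carbon with one hydrogen. C4 is double-bonded to C7, the ketene carbon, and C7 is double-bonded to O3. The chain O8, C1, C4, C7 supplies four ring atoms. The carbonyl compound is trifluoroacetaldehyde, which supplies the other two, C10 and O9: C10 bears one hydrogen and the trifluoromethyl group, and is double-bonded to O9. O8 is the chain end that bonds to C10, and C7 is the chain end that bonds to O9. C1-C4 rises to a double bond. O8-C1 drops to a single bond, as do C4-C7 and C10-O9.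

New in the product is the six-membered ring of O8, C1, C4, C7, O9 and C10. C10 now bears two ring oxygens, its hydrogen and the trifluoromethyl group, and is a stereocentre, drawn as one enantiomer. C7 bears O3 as a carbonyl oxygen and O9 as a ring oxygen.

On geometries from B3LYP-D3(BJ)/def2-SVP throughout: electronic energies in the gas phase, with barriers from the complex of the two partners. The barriers here count from the complex to which the two molecules first bind: at B3LYP-D3(BJ)/def2-SVP it lies 9.0 kcal/mol below them, and from them the barrier would read -4.3 kcal/mol, a negative number. The depth of the complex is no sharp number here: in a double-zeta basis close partners borrow each other's basis functions, and that lowers both the complex and the transition state by a few kcal/mol against the separated molecules.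

This step's barrier reads 4.7 kcal/mol at B3LYP-D3(BJ)/def2-SVP and 8.1 kcal/mol at ωB97M-V/def2-TZVP, a move by +3.4 kcal/mol. Its class, 248 steps computed alike, has a median of +3.2 kcal/mol for that change, with eight of ten from +2.1 kcal/mol to +3.8 kcal/mol: this step lies inside that span. What to allow for on a next step of this class computed alike: 1.1 kcal/mol around the barrier at B3LYP-D3(BJ)/def2-SVP with the class's median added, as in eight of ten or more of these steps. For this step the sum is 7.9 kcal/mol and the barrier at ωB97M-V/def2-TZVP 8.1 kcal/mol: 0.2 kcal/mol apart, within the allowance; without the median added the miss is 3.4 kcal/mol; this step is itself among the 248 steps counted.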